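In `O=C/[CH:6]=[CH:8]/c1ccco1.C[C:5](=[O:7])[O:9][OH:3]>>O=C[C@H:6]1[C@H:8](c2ccco2)[O:3]1.C[C:5]([OH:7])=[O:9]` the bonds to be made are C6-O3, C8-O3 and H3-O7, and the bonds to be broken are O3-H3 and O3-O9. As drawn, from left to right, this step is an epoxidation of an alkene by a peracid (the Prilezhaev reaction). The alkene, `O=C/[CH:6]=[CH:8]/c1ccco1`, is an unsaturated aldehyde. C6 carries the formyl group and one hydrogen. C8 carries one hydrogen and a furan ring, joined through the ring carbon next to the ring oxygen. As drawn, the formyl group and the furan ring stand on opposite sides of the C6-C8 double bond, the one carbon-carbon double bond outside the furan ring. The peracid, `C[C:5](=[O:7])[O:9][OH:3]`, is peroxyacetic acid: C5 bears a methyl group, is doubly bonded to O7 and singly bonded to O9, and O9 is linked to O3, which bears H3. O3 leaves the peracid and bridges C6 and C8, while H3 passes from O3 to O7 in the same step. C6-C8 drops to a single bond. On the peracid side, C5-O7 drops to a single bond and O9-C5 rises to a double bond. No bond of the furan ring or of the formyl group stands among the changes. The new ring in `O=C[C@@H:6]1[O:3][C@H:8]1c1ccco1` is a three-membered epoxide of C6, C8 and O3, with the formyl group on C6 and the furan ring on C8. The second product, `C[C:5](=[O:9])[OH:7]`, is acetic acid, with the former H3 on O7 and O9 as its carbonyl oxygen. Gas phase, electronic energies, barriers from the separated molecules; the geometries come from B3LYP-D3(BJ)/def2-SVP. This step's barrier is 31.7 kcal/mol at M06-2X/def2-TZVP and 27.8 kcal/mol at ωB97M-V/def2-TZVP: it moves by -3.9 kcal/mol. Among the 149 steps of its class computed alike the median move is -3.9 kcal/mol; between -4.4 kcal/mol and -3.1 kcal/mol lie eight of ten: this step lies inside that span. Add the class's median to a barrier at M06-2X/def2-TZVP: in eight of ten or more of these steps the sum lay within 0.8 kcal/mol of the barrier at ωB97M-V/def2-TZVP; on a next step of the class allow for as much. Held against this step: the sum, 27.8 kcal/mol, lies 0.0 kcal/mol from the barrier at ωB97M-V/def2-TZVP, 27.8 kcal/mol: inside the allowance.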